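A methyl group, a ring hydrogen, a ring-fusion carbon and a bare ring nitrogen flank the moving bond in both structures of this question. The first is `n1c(N)[n:8][c:1](-[c:2]2[cH:5]cc(c[c:6]2[CH3:3])C)[c:9]2c1sc([cH:7]2)C(=O)NCC`, molecule A, where a thiophene fused to an aminopyrimidine carries a dimethylbenzene ring, with an ethyl amide on the thiophene, away from the moving bond. Around C1-C2 of molecule A, C6 bears a methyl group, C5 bears a hydrogen, C9 belongs to a fused ring and N8 is bare. The second is `c1(=O)c(-c2cc(c(OC)c(OC)c2)OC)[n:10][c:11](-[c:16]2[cH:12][nH]c3[c:13]2[cH:14]ccc3)[c:15](C)[nH]1`, molecule B, where a pyrazinone ring carries an indole through the pyrrole carbon C16, and a trimethoxyphenyl ring sits across the pyrazinone from the moving bond. Around C16-C11 of molecule B, C13 belongs to a fused ring, C12 bears a hydrogen, C15 bears a methyl group and N10 is bare. The neighbours are alike in kind and differ in arrangement: in molecule A the bare nitrogen and the fusion carbon share the pyrimidine ring, whereas in molecule B the bare nitrogen and the methyl-bearing carbon share the pyrazinone ring. The indole also presents a pyrrole ring at the bond, where molecule A presents a benzene ring.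

The step, each time, is a turn about the bond linking two aromatic rings, through the plane. The pairs that meet can be read straight from these neighbours. Behind both geometries and energies stands OrbMol v2 (a neural network potential).

Take molecule A first, with H7 on the thiophene carbon bonded to C9, H5 on C5 and H3 in the methyl group on C6. Going through the plane brings C9 of molecule A past C5 and N8 past C6. The twist of one ring against the other of molecule A is about 50° at the outset, 0° at the top and about 50° at the finish. At the top the dihedral angle C9-C1-C2-C6 of molecule A comes to 180°. On the edge where C9 of molecule A faces C5, the closest contact at the top is H7···H5 at 1.72 Å. On the edge where N8 of molecule A faces C6, the closest contact at the top is N8···H3 at 2.49 Å. At the top the angle N8-C1-C2 of molecule A comes to 115°; it is 118° at the outset and 118° at the finish. At the outset C1-C2 of molecule A is 1.48 Å, at the top 1.49 Å, at the finish 1.48 Å. Numbers mean gas-phase electronic energy, counted from the first minimum. The turn passes over a 7.9 kcal/mol barrier for molecule A. One starting conformer of each molecule was followed. The end of molecule A lies at 0.0 kcal/mol against the start, which counts as level. The potential stands in for ωB97M-V in def2-TZVPD.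

Now take molecule B, with H14 on the benzene carbon of the indole bonded to C13. Going through the plane brings C13 of molecule B past N10 and C12 past C15. At the top the twist of one ring against the other of molecule B comes to 8°; it is about 35° at the outset and about 35° at the finish. On the edge where C13 of molecule B faces N10, the closest contact at the top is H14···N10 at 2.42 Å. Its turn crosses a 2.6 kcal/mol barrier for molecule B. The end of molecule B lies at 0.0 kcal/mol against the start, which counts as level. Each molecule has one located transition state here, and others may exist. Taking the computed tops together gives the comparison this answer needs. Molecule B passes over a barrier 5.3 kcal/mol lower than that of molecule A. The rings, the arrangement of neighbours and the groups farther out all change from the first structure to the second. These are different molecules, so a gap in barrier need not come from the axis alone.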